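`CC(=O)[CH:6]=[N+:7]=[N-:5].C1[CH:3]=[CH:9]1`

Notes to self on the bonds, by label. C6-C3 forms and N5-C9 forms; these are the two new bonds, and nothing is marked as breaking outright. The partners are `CC(=O)[CH:6]=[N+:7]=[N-:5]`, where C6 carries the acetyl group and is tied through N7 to the terminal N5, and `C1[CH:3]=[CH:9]1`, a three-membered ring whose double bond is C3-C9. The product is `CC(=O)[C@@H:6]1[N:7]=[N:5][C@H:9]2C[C@@H:3]12`. In the drawing, C6-N7 drops to a single bond, C3-C9 drops to a single bond, and the nitrogen pair N7-N5 ends up drawn as a double bond in the new ring. The cyclopropane ring stays intact as drawn, so the product is bicyclic, with C3 and C9 shared by the two rings.

The reacting atoms C6, N7, N5, C9 and C3 form a ring of five atoms at the transition state, and there the calculation has the acetyl carbonyl group s-trans to the reacting C6-N7 double bond.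

Questions to carry along the path. Where on the path does the transition state lie? How high is it? Which of the two new bonds has come further when the top is reached? Does the whole thing happen in one go or with a pause?

Bookkeeping comes next, said once for all the numbers below: barriers are counted from the complex of the two partners; unless something else is named they are given in electronic energy, in the gas phase, at B3LYP-D3(BJ)/def2-SVP. Likewise, the bond orders are of Wiberg's kind, in the IAO basis.

Start at the reactant end and look at the two gaps, from C6 across to C3 and from N5 across to C9. The computed path says that at 2% of the stretch of the path in which the bonds change the electronic energy at B3LYP-D3(BJ)/def2-SVP in the gas phase is 6.7 kcal/mol above the complex of the two partners, with C6-C3 at 2.60 Å (bond order 0.07), N5-C9 at 2.60 Å (0.06).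

Next thing to watch is the same pair of distances at the top of the profile, and the bond orders that go with them. There, at 30% of that stretch the energy is 13.3 kcal/mol, with C6-C3 at 2.26 Å (bond order 0.29), N5-C9 at 2.32 Å (0.26).

That point is the saddle point itself: the transition state lies at 30% of the stretch of the path in which the bonds change. As a label for my own memory, judged by how far the bond changes have come, the transition state is early.

Now the question of the two new bonds against each other. In the optimised structure, at the transition state, C6-C3 and N5-C9 are about equally far along. Beyond the top, what I can note for each bond is its midpoint: C6-C3 is half changed at 44% of the stretch of the path in which the bonds change, and N5-C9 is half changed at 49% of that stretch.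

On the question of a pause, along the path the bonds change in one stage.

Last item, the height, which is the number I want to be able to recall from the structures alone. The path's own top corresponds to a barrier of 13.3 kcal/mol in electronic energy above the complex of the two partners at B3LYP-D3(BJ)/def2-SVP in the gas phase. A single-point energy on the same geometries yields a barrier of 15.7 kcal/mol in electronic energy above the complex of the two partners at ωB97M-V/def2-TZVP//B3LYP-D3(BJ)/def2-SVP in the gas phase.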